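Let us begin with what we have drawn on the board, `C[Si](C)(C)/[CH:9]=[CH:1]/[CH2:5][S:6][C:2]#[N:8]`. A trimethylsilyl group sits on C9, and C9 carries a double bond to C1. Next to that double bond stands the methylene carbon C5, which is bonded to the sulfur S6. S6 in turn carries the cyano group, with C2 joined to N8 by a triple bond. Our target is `C[Si](C)(C)[C@@H:9]([CH:1]=[CH2:5])[N:8]=[C:2]=[S:6]`, where the silyl group and the nitrogen share C9 and a vinyl group hangs from that same carbon.

Now we go through the bonds. The N8-C9 bond forms and the S6-C5 bond breaks. In the same step C5-C1 rises to a double bond and C1-C9 drops to a single bond. C2-S6 rises to a double bond, and N8-C2 goes from a triple bond to a double bond. At the transition state the reacting atoms form a ring of six atoms: C9, C1, C5, S6, C2 and N8.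

What might we look for from the drawing alone? The forecaster reasoned that silicon should release electron density to a carbon building positive character. The forecaster argued that thiocyanate would be a good leaving group and that the allyl fragment would be stabilized at both ends. It expected the sulfur-carbon bond to stretch before the nitrogen-carbon bond had progressed, so that the breaking bond would lead. The forecaster reasoned that the heteroatoms and the linear cyano unit should ease the reorganization and bring the barrier below that of all-carbon analogues. It expected a central saddle, and it expected a single stage with no intermediate.

Now we turn to the calculation, and we agree on our terms before we write any energy: energies are given in electronic energy at B3LYP-D3(BJ)/def2-SVP in the gas phase, unless something else is named, and a barrier is counted from the minimum at the reactant end of the path. For the bonds, bond orders are Wiberg bond orders in the IAO basis.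

How high is the saddle on our path? The climb comes out as a barrier of 16.2 kcal/mol in electronic energy above the minimum at the reactant end of the path at B3LYP-D3(BJ)/def2-SVP in the gas phase. Right beside it we write a barrier of 25.4 kcal/mol in electronic energy above the minimum at the reactant end of the path at ωB97M-V/def2-TZVP//B3LYP-D3(BJ)/def2-SVP in the gas phase. The blind forecast of 26.0 kcal/mol for the barrier in electronic energy above the minimum at the reactant end of the path at B3LYP-D3(BJ)/def2-SVP in the gas phase lies 9.8 kcal/mol over the calculated value.

Where on the path do we put the saddle? The transition state lies at 45% of the stretch of the path in which the bonds change. The blind forecast that the transition state would be central holds: judged by how far the bond changes have come, the transition state is central.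

Let us now stop on the far side of that saddle and put a finger on the two ring bonds at nitrogen and sulfur. At 50% of the stretch of the path in which the bonds change the electronic energy at B3LYP-D3(BJ)/def2-SVP in the gas phase is 16.0 kcal/mol above the minimum at the reactant end of the path, with N8-C9 at 2.07 Å (bond order 0.38), S6-C5 at 2.74 Å (0.22).

Do the two bonds change together or one after the other? We mark on the board where each one reaches its midpoint. S6-C5 is half changed at 31% of the stretch of the path in which the bonds change, and N8-C9 is half changed at 56% of that stretch. And the sequence: the blind forecast that S6-C5 would change before N8-C9 along the path holds: along the path N8-C9 lags behind S6-C5.

Then we walk on toward the product end and look at the same two bonds once more. At 98% of the stretch of the path in which the bonds change the electronic energy at B3LYP-D3(BJ)/def2-SVP in the gas phase is 0.8 kcal/mol below the minimum at the reactant end of the path, with N8-C9 at 1.50 Å (bond order 0.90), S6-C5 at 3.40 Å (0.02).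

How many stages has our walk had? The blind forecast that the path would run in one stage holds: the path has a single stage.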